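`C[C:2](=[O:1])[CH:8]=[C:3]=[O:9].CCO[C:5]#[CH:4]>>CCO[c:5]1[o:1][c:2](C)[cH:8][c:3](=[O:9])[cH:4]1`

`C[C:2](=[O:1])[CH:8]=[C:3]=[O:9].FC(F)(F)[C:5]#[CH:4]>>C[c:2]1[o:1][c:5](C(F)(F)F)[cH:4][c:3](=[O:9])[cH:8]1`

Taken from left to right as drawn, the one reaction is a [4+2] cycloaddition of an alpha-oxoketene with an alkyne to a 4H-pyran-4-one and so is the other.

Both reactions start from the same molecule, `C[C:2](=[O:1])[CH:8]=[C:3]=[O:9]`, and in both the right-hand side is a six-membered ring of O1, C2, C8, C3, C4 and C5. On the left-hand side of the ethoxy member that molecule stands beside `[CH:4]#[C:5]OCC`, and the right-hand side is `CCO[c:5]1[cH:4][c:3](=[O:9])[cH:8][c:2](C)[o:1]1`. On the left-hand side of the trifluoromethyl member it stands beside `[CH:4]#[C:5]C(F)(F)F`, and the right-hand side is `C[c:2]1[cH:8][c:3](=[O:9])[cH:4][c:5](C(F)(F)F)[o:1]1`. In each ring there are two bonds that the left-hand side lacks: O1-C5 forms from the ketone oxygen to the alkyne carbon that bears the group, and C3-C4 forms from the ketene carbon to the alkyne carbon that bears hydrogen. No bond is gone outright in the drawing. O1-C2 drops to a single bond, C8-C3 drops to a single bond, C2-C8 rises to a double bond, and the C5-C4 triple bond becomes a double bond. The one group that is changed sits on C5: an ethoxy group, joined through its oxygen, in the ethoxy member, and a trifluoromethyl group, joined through its carbon, in the trifluoromethyl member. On the left-hand side C5 is an alkyne carbon; on the right-hand side it is the ring atom between O1 and C4. On both sides the group stands directly on an atom whose bonds change.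

The four numbers rest on the structures optimised in the gas phase; reaction energies are ranked with their signs, the more negative being the lower, and not ranked at 1.0 kcal/mol or less apart; the reaction energies compared are electronic ones, from the single level B3LYP-D3(BJ)/def2-SVP; both reaction energies are defined alike: the difference between the separate, relaxed molecules of the two sides, with the left-hand side subtracted.

The reaction energies in the gas phase are -75.0 kcal/mol (the ethoxy member) and -66.6 kcal/mol (the trifluoromethyl member); the difference comes to 8.4 kcal/mol, and the lower value belongs to the ethoxy member.

The ethoxy member's reaction energy in a conductor-like polarizable continuum model of toluene amounts to -74.9 kcal/mol, the trifluoromethyl member's to -65.9 kcal/mol; the difference comes to 9.0 kcal/mol, and the lower value belongs to the ethoxy member.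

The trifluoromethyl member's reaction energy less the ethoxy member's equals the energy of an exchange on paper, in which the trifluoromethyl member's reaction runs forwards and the ethoxy member's backwards.

Between the gas phase and the conductor-like model of toluene the shifts in reaction energy are +0.1 kcal/mol for the ethoxy member, +0.7 kcal/mol for the trifluoromethyl member; the difference was +8.4 kcal/mol and becomes +9.0 kcal/mol: a change of 0.6 kcal/mol.

From 229 reactions of this class 333 pairs were formed and counted: this change of medium shifts a reaction energy by 0.6 kcal/mol and the difference within a pair by 0.2 kcal/mol, median sizes; in eight pairs out of ten the difference changes by at most 0.5 kcal/mol; of 217 pairs with a lower member in the gas phase, that member is still the lower in the conductor-like model of toluene in 207, the other one in none, and the call is too close in 10; this pair was itself counted.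

If the pair is a new one of this class, carry the difference in the gas phase over unchanged; eight times out of ten the difference in the conductor-like model of toluene lies within 0.5 kcal/mol of that; the ranking is kept in 207 of 217 ranked pairs; one reaction energy alone shifts by 0.6 kcal/mol in the median, at least double the 0.2 kcal/mol of a difference; the 0.5 kcal/mol reflects how the differences scatter, not how accurate the continuum model is.

This pair: a change of 0.6 kcal/mol in the difference, outside the 0.5 kcal/mol that covers eight pairs in ten; in the gas phase as in the conductor-like model of toluene, the lower reaction energy belongs to the ethoxy member.

How often such an estimate holds was counted on some computed cases of the class; for further cases it may hold less often.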